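I begin with what is drawn. The step is `C1CO[B:1]([CH2:9][C:4]#[CH:3])O1.Fc1ccc([CH:5]=[O:6])cc1>>Fc1ccc([C@H:5]([CH:3]=[C:4]=[CH2:9])[O:6][B:1]2OCCO2)cc1`. On the left, B1 sits in a five-membered ring with two oxygens and a two-carbon bridge, and it carries C9, a methylene carbon. C9 is joined to C4, and C4 is joined to C3 by a triple bond. C3 is the terminal carbon, with one hydrogen on it. The other molecule has C5, the aldehyde carbon, with O6 double-bonded to it and a fluorinated benzene ring beside it. On the right, C3 is bonded to C5, O6 is bonded to B1, and C9 has become a methylene end with no boron on it.

I count the changes. Two bonds form, C3-C5 and B1-O6. One bond breaks, C9-B1. C3-C4 drops to a double bond, C4-C9 rises to a double bond, and O6-C5 drops to a single bond. The step drawn here, read from left to right, is a propargylboration of an aldehyde, in which the far end of the triple bond takes the carbonyl carbon over a ring of six.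

I fix the geometry next. The saddle point and the minima on both sides were optimised at B3LYP-D3(BJ)/def2-SVP. Every other level here is a single point on those geometries. Two such levels are on hand: M06-2X/def2-TZVP and ωB97X-D/def2-TZVP. Two questions stand open. How far does the barrier differ from the geometry's own level? How high is it at each level? Unless something else is named, an energy here is an electronic energy at B3LYP-D3(BJ)/def2-SVP in the gas phase and a barrier is counted from the separated molecules.

I take the shifts first, one level at a time. As computed, from B3LYP-D3(BJ)/def2-SVP to M06-2X/def2-TZVP//B3LYP-D3(BJ)/def2-SVP the barrier, counted from the separated molecules, rises by 5.1 kcal/mol; both barriers are in electronic energy in the gas phase. Now the other single-point level. The calculation finds that from B3LYP-D3(BJ)/def2-SVP to ωB97X-D/def2-TZVP//B3LYP-D3(BJ)/def2-SVP the barrier, counted from the separated molecules, rises by 9.2 kcal/mol; both barriers are in electronic energy in the gas phase.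

Now the barriers themselves, with the geometry's own level at the head. In the calculation, on the geometries optimised at B3LYP-D3(BJ)/def2-SVP, the saddle point's and those of the minima on both sides, the barrier in electronic energy above the separated molecules in the gas phase comes to 5.6 kcal/mol at B3LYP-D3(BJ)/def2-SVP, 10.7 kcal/mol at M06-2X/def2-TZVP and 14.8 kcal/mol at ωB97X-D/def2-TZVP.

I turn to the two ends of the step. How much energy lies between them? The calculation arrives at a reaction energy that comes to -40.7 kcal/mol in electronic energy between the separate, relaxed molecules of the two sides at B3LYP-D3(BJ)/def2-SVP in the gas phase. Next comes a reaction energy that comes to -39.9 kcal/mol in electronic energy between the separate, relaxed molecules of the two sides at M06-2X/def2-TZVP//B3LYP-D3(BJ)/def2-SVP in the gas phase. Then comes a reaction energy that comes to -36.8 kcal/mol in electronic energy between the separate, relaxed molecules of the two sides at ωB97X-D/def2-TZVP//B3LYP-D3(BJ)/def2-SVP in the gas phase.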